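As a synthetic chemist I start with the frontier orbitals, and the two molecules need names for that: partner A is `O=[C:5]=[C:2](Cl)Cl`, which bears C2 and C5, and partner B is `CC[C:9]#[C:8]C(C)(C)C`, which bears C8 and C9. The calculation puts partner A with the HOMO of partner A at -6.5 eV at B3LYP-D3(BJ)/def2-SVP and the LUMO of partner A at -2.6 eV at B3LYP-D3(BJ)/def2-SVP. Partner B comes with the HOMO of partner B at -6.7 eV at B3LYP-D3(BJ)/def2-SVP and the LUMO of partner B at 1.2 eV at B3LYP-D3(BJ)/def2-SVP. These two react as drawn: `O=[C:5]=[C:2](Cl)Cl.CC[C:9]#[C:8]C(C)(C)C>>CC[C:9]1=[C:8](C(C)(C)C)[C:2](Cl)(Cl)[C:5]1=O`.

As drawn, from left to right, this step is a [2+2] cycloaddition of a ketene with an alkyne to a cyclobutenone.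

Which partner hands electrons to which? Here, the gap from the HOMO of partner A to the LUMO of partner B at B3LYP-D3(BJ)/def2-SVP, 7.7 eV, is larger than the gap from the HOMO of partner B to the LUMO of partner A at B3LYP-D3(BJ)/def2-SVP, 4.2 eV.

Now the drawing. Two bonds have to form, C2-C8 and C5-C9. C2-C5 drops to a single bond, and C9-C8 drops to a double bond. The product holds a four-membered ring. C2 carries two chlorines, C5 the oxygen, C8 the tert-butyl group and C9 the ethyl group. Do the two new bonds grow at one pace, and if one runs ahead, which one?

The optimised saddle point shows C2-C8 at 2.81 Å and C5-C9 at 1.73 Å at the transition state. The finished ring has a C2-C8 distance of 1.52 Å at the product end of the path and a C5-C9 distance of 1.49 Å. To follow how far each bond has come, note that the charges are IAO charges and the bond orders are of Wiberg's kind, in the IAO basis, at B3LYP-D3(BJ)/def2-SVP. C5-C9 is further along than C2-C8 at the transition state. The saddle point carries a bond order of 0.10 for C2-C8 at the transition state and a bond order of 0.54 for C5-C9. The two old multiple bonds stand at a bond order of 1.43 for C2-C5 and a bond order of 2.22 for C9-C8. Put as progress, C2-C8 has made 10% of its change in bond order, and C5-C9 has made 53% of its change in bond order.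

What moves as the molecules cross the saddle point? The structure has a single imaginary frequency of 76i cm-1, and C5-C9 makes up 89% of the stretching of the two forming bonds in the imaginary mode.

Where does this point lie between the two ends of the path? The saddle point is early, and the two forming bonds have made 32% of their change in bond order on average at the transition state.

Which way has the charge run by then? In the calculation, partner B has given up 0.36 e of charge at the transition state.

How high is the climb? For the energies, unless the sentence names something else, read every energy as electronic energy at ωB97M-V/def2-TZVP on geometries from B3LYP-D3(BJ)/def2-SVP in the gas phase and every barrier as measured from the complex of the two partners. The calculation arrives at a barrier that comes to 14.5 kcal/mol in electronic energy above the complex of the two partners at ωB97M-V/def2-TZVP//B3LYP-D3(BJ)/def2-SVP in the gas phase.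

What happens to the climb in a solvent? Going from the gas phase to the SMD (solvation model based on density) continuum model of toluene at B3LYP-D3(BJ)/def2-SVP, in electronic energy, lowers the barrier, counted from the complex of the two partners, by 2.5 kcal/mol. For the other solvent on offer, going from the gas phase to the SMD (solvation model based on density) continuum model of acetonitrile at B3LYP-D3(BJ)/def2-SVP, in electronic energy, lowers the barrier, counted from the complex of the two partners, by 4.5 kcal/mol.

Where does the step end? The ring closes with a reaction energy that comes to -52.9 kcal/mol in electronic energy between the minima at the two ends of the path at ωB97M-V/def2-TZVP//B3LYP-D3(BJ)/def2-SVP in the gas phase.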